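In `O=[C:2]1[CH2:6][CH:3]=[CH:5][C@H:9](c2ccco2)[O:4]1>>O=[C:2]=[O:4].c1coc(/[CH:9]=[CH:5]/[CH:3]=[CH2:6])c1`, the bonds to be broken are C6-C2 and C9-O4. Both lie in the labelled ring of the reactant, and no bond is made between atoms that were apart.

The step drawn here, read from left to right, is a retro-hetero-Diels-Alder loss of carbon dioxide from a 3,6-dihydro-2-pyranone to a diene.

What is the reactant? Its labelled ring has six atoms, running C2, C6, C3, C5, C9, O4 and back to C2. C2 is a carbonyl carbon: it carries an unlabelled oxygen outside the ring and is bonded to the ring oxygen O4, so the ring is a cyclic ester. C6 is a methylene group between C2 and C3. C3 and C5 are joined by the one carbon-carbon double bond of this ring. C9 stands between C5 and O4 and is the stereocentre as drawn.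

What leaves, and with which atoms? C2 departs with O4 and the unlabelled oxygen as carbon dioxide. O4-C2 rises to a double bond, beside the carbonyl bond that C2 already has.

What becomes of the four carbons left behind? C6, C3, C5 and C9 remain a chain in that order, and this chain is the diene. C6-C3 rises to a double bond. C5-C9 rises to a double bond, drawn trans. C3-C5 drops to a single bond. C9 is a stereocentre no longer.

What sits at the reacting atoms? C9 bears one hydrogen and a furan ring, attached through the furan carbon next to the furan oxygen. No bond of that furan ring is among those that change, and it stays on C9 in the product, at one end of the diene. C6 bears two hydrogens and is the bare methylene end at the other. C3 and C5 bear one hydrogen each and no other group. The two bonds that break are thus of different kinds: C6-C2 joins a methylene carbon to a carbonyl carbon, and C9-O4 joins the ester oxygen to the carbon that bears the furan ring.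

How far along its path does the saddle point of this step lie, and where does that stand among the steps of its class?

Counted from the minimum at the reactant end of the path, the energies are electronic, at B3LYP-D3(BJ)/def2-SVP in the gas phase; how far a bond has come is measured by the share made of its change in Wiberg bond order from end to end of the path. The barrier comes to 27.4 kcal/mol, the reaction energy to -7.5 kcal/mol. At the saddle point C6-C2 measures 1.69 Å (bond order 0.70) and C9-O4 measures 2.23 Å (bond order 0.24). At the saddle point the two breaking bonds have come 50% of their way on the mean; its class, 409 steps computed alike, has a median of 53%, with eight of ten from 50% to 56%: this step lies at the lower edge of that span, within a point of its end. These steps split at their median reaction energy, -0.4 kcal/mol: the half with the lower reaction energies has its saddle points at a median of 53%, the other half at 54%: within a point of each other: in this class the two halves do not part; this step is of the half with the lower reaction energies. Its class beside two others computed alike, in the order of their median reaction energies; each gives that median and the median of how far the bonds have come at the saddle points: 410 steps of the kind a 1,3-dipolar cycloaddition of a nitrile sulfide to an alkene: -33.6 kcal/mol, 27%; 36 steps of the kind a transfer of two hydrogens from an amine borane to an imine: -19.1 kcal/mol, 38%; this step's own class, 409 steps: -0.4 kcal/mol, 53%. Of every 100 steps of this step's class 0 have the bond in C6-C2's place further along at the saddle point, 100 the one in C9-O4's place, and in 0 the two are level or no call can be made; in this step C9-O4 is the further along. Eight of ten or more of the steps of this step's class keep within 3 points of its median; allow for as much on a next step of the class. B3LYP-D3(BJ)/def2-SVP puts this step's barrier too low: on the same geometries ωB97M-V/def2-TZVP gives 35.4 kcal/mol. At ωB97M-V/def2-TZVP the median reaction energy for the 1,3-dipolar cycloaddition of a nitrile sulfide to an alkene would be about -44 kcal/mol in place of -33.6 kcal/mol.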